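Exam question: for the step `C[C@@H]1[C@@H](Sc2ccccc2)[C@@H:9]2[CH:5]=[N:4][C@H:3]1[N:2]=[N:6]2>>C[C@@H]1[C@@H](Sc2ccccc2)[CH:9]=[CH:5][N:4]=[CH:3]1.[N:6]#[N:2]`, which bonds change, how high is the barrier, and where does the transition state lie?

C3 carries N2 and the imine nitrogen N4, and it is joined to the ring carbon bearing the methyl group. C9 carries N6 and the imine carbon C5, and it is joined to the ring carbon bearing the thioether group. N2 and N6 are linked by a double bond and form a bridge between C3 and C9. The bonds that break are C9-N6 and N2-C3, which sets N2 and N6 free as `N#N` and leaves the six-membered ring of `C[C@H]1[CH:3]=[N:4][CH:5]=[CH:9][C@@H]1Sc1ccccc1`. In the ring, C9-C5 rises to a double bond, C3-N4 rises to a double bond, and N4-C5 drops to a single bond. As drawn, from left to right, this step is a retro-Diels-Alder loss of dinitrogen from the bicyclic adduct of an azine and an alkene.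

The forecaster expected the triple bond of dinitrogen and the new conjugation in the ring to pull the step forward. It reasoned that two saturated carbons would remain in the ring, and it judged that this would keep the barrier from being small. The forecaster reasoned that the lone pair on N4 could feed into C3 as N2-C3 stretched, which is probably mistaken, since that lone pair lies in the plane of the imine and is poorly aligned with the breaking bond. It expected only weaker allylic help at C9 through C5. It concluded that N2-C3 would lengthen ahead of C9-N6. The forecaster reasoned that departing dinitrogen could not sit as a distinct intermediate, so it expected a single stage. It expected the release of dinitrogen to pull the transition state toward the reactant side, but it judged that lengthening two bonds would keep it central.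

Now the path itself: what follows is electronic energy at B3LYP-D3(BJ)/def2-SVP in the gas phase wherever nothing else is named, with each barrier counted from the minimum at the reactant end of the path. The bond orders are of Wiberg's kind, in the IAO basis and the charges are IAO charges.

Where does the transition state lie? The transition state comes at 26% of the stretch of the path in which the bonds change. The blind forecast that the transition state would be central does not hold: judged by how far the bond changes have come, the transition state is early.

The two bonds to watch are C9-N6 and N2-C3: at 25% of the stretch of the path in which the bonds change the electronic energy at B3LYP-D3(BJ)/def2-SVP in the gas phase is 7.1 kcal/mol above the minimum at the reactant end of the path, with C9-N6 at 1.85 Å (bond order 0.57), N2-C3 at 1.76 Å (0.62). The step faces a 7.1 kcal/mol barrier in electronic energy above the minimum at the reactant end of the path at B3LYP-D3(BJ)/def2-SVP in the gas phase. Beside it stands a 10.6 kcal/mol barrier in electronic energy above the minimum at the reactant end of the path at ωB97M-V/def2-TZVP//B3LYP-D3(BJ)/def2-SVP in the gas phase. On the height of the climb: the blind forecast of 28.0 kcal/mol for the barrier in electronic energy above the minimum at the reactant end of the path at B3LYP-D3(BJ)/def2-SVP in the gas phase lies 20.9 kcal/mol over the calculated value.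

Do the two breaking bonds change together or one after the other? C9-N6 reaches half of its change at 32% of the stretch of the path in which the bonds change, and N2-C3 reaches half of its change at 36% of that stretch. The blind forecast that N2-C3 would change before C9-N6 along the path has the numbers leaning against it: they put C9-N6 ahead, in length as well as in timing, though not by enough on every measure for a firm call. As for the form of the path, the forecast that the path would run in one stage holds: the path runs in one stage.

The atoms to look at next are C9, N6, N2 and C3: at 77% of the stretch of the path in which the bonds change the electronic energy at B3LYP-D3(BJ)/def2-SVP in the gas phase is 14.4 kcal/mol below the minimum at the reactant end of the path, with C9-N6 at 2.38 Å (bond order 0.09), N2-C3 at 2.28 Å (0.11). The point at 77% of that stretch is not the path's end: its energy stands 21.0 kcal/mol above the minimum at the product end of the path. The step has a reaction energy in electronic energy between the minima at the two ends of the path at B3LYP-D3(BJ)/def2-SVP in the gas phase that comes to -35.4 kcal/mol.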